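`C/[N:4]=[C:2](\c1ccccc1Cl)[N:6]=[N+:5]=[N-:1]`

The bonds to be made and broken, N4-N1 above all, can be read straight from the labelled reaction: `C/[N:4]=[C:2](\c1ccccc1Cl)[N:6]=[N+:5]=[N-:1]>>C[n:4]1[c:2](-c2ccccc2Cl)[n:6][n:5][n:1]1`. As drawn, from left to right, this step is an azide-tetrazole ring closure.

Take the new bond. N4-N1 forms, and it is the one new connection in the whole step. It joins N4, the nitrogen that carries the methyl group, to N1, the terminal nitrogen of the azide group. Trace the reactant along its labelled atoms and the chain runs N4, C2, N6, N5, N1, so the two ends of that chain are the atoms that meet. Nothing leaves the molecule and no second partner comes in. This is one open-chain molecule turning into one cyclic molecule.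

No bond is marked as breaking outright, so the other changes are changes of bond order. N4-C2 is drawn as a double bond in the reactant and is a ring bond in the product. C2-N6 is drawn as a single bond in the reactant and gains double-bond character. N6-N5 and N5-N1 are drawn as double bonds within the azide group and are also ring bonds in the product.

The product holds a five-membered ring of one carbon and four nitrogens. The formal charges drawn on the azide group, plus on N5 and minus on N1, are gone from the product as drawn.

Now the groups at the reacting atoms. N4 bears the methyl group, and it keeps that group in the product. C2 bears a phenyl ring with a chlorine on the carbon next to the point of attachment, and it keeps that ring too. The methyl-bearing nitrogen and the aryl-bearing carbon are neighbours in the product ring. N1, N5 and N6 carry no substituent on either side of the arrow, and none of the reacting atoms bears a hydrogen.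

At B3LYP-D3(BJ)/def2-SVP in the gas phase: electronic energies, counted from the minimum at the reactant end of the path; a bond's progress is the share made of its change in Wiberg bond order between the path's two ends. The barrier comes to 13.7 kcal/mol, the reaction energy to -17.6 kcal/mol. The saddle point in numbers: N4-N1 2.19 Å (bond order 0.33). There the forming bond has come 23% of its way; in its class, 382 steps computed alike, the median is 36% and eight of ten lie between 23% and 39%: this step lies at the lower edge of that span, within a point of its end. Of these steps the half with a reaction energy of +0.9 kcal/mol or under has its saddle points at a median of 25%, the other half at 38%: in this class the bonds have come less far at the saddle points of the steps with the lower reaction energies; this step is of the half with the lower reaction energies. Three classes, computed alike and ordered by their median reaction energies, each with that median and, behind it, the median of how far the bonds have come at its saddle points: a Diels-Alder reaction with an alkyne as the dienophile, 78 steps: -54.9 kcal/mol, 29%; a [2+2] cycloaddition of two ketenes to a cyclobutane-1,3-dione, 68 steps: -27.8 kcal/mol, 39%; this step's class, 382 steps: +0.9 kcal/mol, 36%. A next step of this step's class has 13 points to allow for around the class's median: eight of ten or more of its steps keep within that; less far the lower that next step's reaction energy. At the more reliable ωB97M-V/def2-TZVP the median reaction energy for this step's class would be about -5 kcal/mol in place of +0.9 kcal/mol, so over half of the steps counted for it are downhill, not uphill.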